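Let us start with what stands on the board. The diene `[CH2:8]=[CH:4][C:7](=[CH2:9])Br` carries a bromine on C7, an inner carbon, and both of its ends, C8 and C9, are plain methylene groups. Its partner `C[N:5](C)/[CH:2]=[CH:1]/C=O` has a dimethylamino group on C2, through N5, and an aldehyde group on C1, one at each end of the same double bond. In the product `C[N:5](C)[C@H:2]1[CH2:8][CH:4]=[C:7](Br)[CH2:9][C@@H:1]1C=O` we see a six-membered ring. C8-C2 forms and C9-C1 forms. C4-C7 rises to a double bond, while C8-C4, C7-C9 and C2-C1 each drop to a single bond. The bromine ends up on the new ring double bond, and the amino and aldehyde groups sit on neighbouring ring carbons.

How high is the saddle point between these two drawings? And which number do we mean when we say "the barrier"? We need a convention before we write anything down: what follows is electronic energy at ωB97M-V/def2-TZVP on geometries from B3LYP-D3(BJ)/def2-SVP in the gas phase wherever nothing else is named, with each barrier counted from the separated molecules. The transition state computed for this step is the endo one.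

For this step the calculation finds a 26.4 kcal/mol barrier in electronic energy above the separated molecules at ωB97M-V/def2-TZVP//B3LYP-D3(BJ)/def2-SVP in the gas phase. That is the bare number, and now we walk through the kinds of energy one at a time. With the vibrations at their ground level, going from electronic energy to electronic energy with zero-point energy at B3LYP-D3(BJ)/def2-SVP in the gas phase raises the barrier, counted from the separated molecules, by 1.4 kcal/mol. The thermal step comes next: going from electronic energy to enthalpy at B3LYP-D3(BJ)/def2-SVP in the gas phase moves the barrier, counted from the separated molecules, by 0.6 kcal/mol, which counts as about the same.

What happens when two molecules become one saddle point and we ask for a free energy? Here going from electronic energy to free energy (harmonic, 1 atm) at B3LYP-D3(BJ)/def2-SVP in the gas phase raises the barrier, counted from the separated molecules, by 15.6 kcal/mol. On our scale this step then shows a 42.0 kcal/mol barrier in free energy (harmonic, 1 atm) above the separated molecules at ωB97M-V/def2-TZVP//B3LYP-D3(BJ)/def2-SVP in the gas phase. How much hangs on the softest vibrations? Treated the other way, they leave us with a 42.3 kcal/mol barrier in free energy (low modes after Grimme, 1 atm) above the separated molecules at ωB97M-V/def2-TZVP//B3LYP-D3(BJ)/def2-SVP in the gas phase.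

One choice remains. The standard state of a free energy for dissolved species is a fixed reference concentration of one mole per litre for every species, in place of the reference pressure used for gases. Referred to that state, the same saddle point has a 40.1 kcal/mol barrier in free energy (harmonic, 1 M) above the separated molecules at ωB97M-V/def2-TZVP//B3LYP-D3(BJ)/def2-SVP in the gas phase.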